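`N#Cc1ccc(-c2cn[c:6]([N:8]=[N+:5]=[N-:3])[n:9]c2)cc1`

The azide group stands on C6, joined through N8, and the chain runs on to N5 in the centre and N3 at its end. C6 is a carbon of a pyrimidine ring, and N9, a ring nitrogen, is bonded directly to it; the other ring nitrogen flanks C6 on its other side and carries no label. Neither ring nitrogen bears a substituent in the reactant, `N#Cc1ccc(-c2cn[c:6]([N:8]=[N+:5]=[N-:3])[n:9]c2)cc1`. In the azide chain as drawn, N5 carries a formal plus charge and N3 a formal minus charge. On the ring carbon para to C6 stands a phenyl ring, which carries a cyano group para to its link with the pyrimidine. The two remaining ring carbons bear hydrogen. The aryl group is bonded to none of the labelled atoms.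

The reaction takes place within this one molecule: the end of the azide chain bonds to the ring nitrogen beside the carbon that carries the chain. The new bond is N9-N3, and C6-N8 gains double-bond character. No bond breaks as drawn. The product, `N#Cc1ccc(-c2cn[c:6]3[n:8][n:5][n:3][n:9]3c2)cc1`, carries no formal charges. Its new ring is five-membered, made of four nitrogen atoms and one carbon atom, and is fused to the six-membered ring of the former pyrimidine. Around the new ring the sequence runs C6, N8, N5, N3, N9, and C6 and N9 are the two atoms shared by both rings. N9, with two ring neighbours in the reactant, has three in the product. The whole azide chain now lies in the new ring, which bears no substituent. The unlabelled ring nitrogen stays in the six-membered ring, beside C6. The aryl group stays on its original carbon, para to C6, and its cyano group is unchanged.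

As drawn, this reaction is an azide-tetrazole ring closure; a card of that class is counted over 38 such reactions that we have computed ourselves, each with a path that joins its two ends; all of them start from a 2-azidopyrimidine with a group at position 5. Energies are electronic energies at ωB97M-V/def2-TZVP//B3LYP-D3(BJ)/def2-SVP in the gas phase; a barrier counts from the minimum at the reactant end of the path. On the card the middle eight tenths of the barriers run from 23.9 kcal/mol to 24.5 kcal/mol, around a median of 24.2 kcal/mol. How far such an estimate carries, the members show: left out in turn and given the median of the others, they are missed by 0.2 kcal/mol on the mean; for 100% of them the estimate lies within two kcal/mol. Made without this reaction, the estimate is 24.1 kcal/mol. The barrier from the calculation itself is 24.4 kcal/mol. Among the card's barriers this one lies at the upper edge of the span that holds eight of ten. The estimate is 0.3 kcal/mol too low; this miss is about as large as the card's mean error, 0.2 kcal/mol. At the saddle point, N9-N3: between 1.93 Å and 1.94 Å in eight of ten of the card's reactions, 1.93 Å by the card's estimate, 1.93 Å in the calculation. By how far its bonds have changed, this is an early transition state.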